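`COC(=O)C[c:2]1[n:8][n:9](C)[c:7](=O)[o:6]1`

A methyl group sits on N9, a carbonyl oxygen outside the ring sits on C7, and a methylene group that carries the methyl ester sits on C2 of the reactant `COC(=O)Cc1nn(C)c(=O)o1`. As drawn, with labels, the reaction is `COC(=O)C[c:2]1[n:8][n:9](C)[c:7](=O)[o:6]1>>COC(=O)C[C:2]#[N+:8][N-:9]C.O=[C:7]=[O:6]`. As drawn, from left to right, this step is a loss of carbon dioxide from a 1,3,4-oxadiazol-2(3H)-one to a nitrile imine.

What does the ring consist of? The ring of the reactant has five members: two carbons, two nitrogens and one oxygen. C2 is bonded to O6 and, by a bond drawn double, to N8. N8 is bonded to N9, N9 to C7, and C7 to O6. C7 therefore stands between a nitrogen and an oxygen of the ring and also bears the carbonyl oxygen. N8 and O6 carry no group of their own.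

Which bonds break? Two do, C2-O6 and N9-C7, both drawn as single bonds of the ring. These two bonds share no atom. They divide the ring atoms into two sets: C7 with O6, and C2 with N8 and N9. Neither set keeps a ring, and the single molecule of the left side becomes two molecules on the right.

What is new in those two molecules? In `O=[C:7]=[O:6]`, the C7-O6 bond rises to a double bond, and C7 bears two doubly bonded oxygens, O6 and the former carbonyl oxygen. In `C[N-:9][N+:8]#[C:2]CC(=O)OC`, the C2-N8 bond rises to a triple bond. C2 keeps the methylene group as its other neighbour, N8 bears a formal positive charge, and N9 bears a formal negative charge beside its methyl group. The open chain is neutral overall.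

In this class one molecule passes through the saddle point; level, geometries and harmonic frequencies: B3LYP-D3(BJ)/def2-SVP; an ideal gas, 298.15 K, 1 atm; barriers count from the reactant at its lowest located minimum. Added here are the changes in zero-point energy and thermal enthalpy and the entropy term, which is minus the temperature times the change in entropy. 56.3 kcal/mol in electronic energy, 51.5 kcal/mol in free energy: a correction of -4.8 kcal/mol. By itself the entropy term is -2.0 kcal/mol: on one molecule's way to the saddle point, translation and nearly all rotation stay as they were. Four in five of 83 counted reactions of the class show a correction from -5.7 kcal/mol to -4.2 kcal/mol, median -5.0 kcal/mol; here it lies inside that range. Taking 5.0 kcal/mol off the electronic barrier of each of these reactions gave the one in free energy to within 0.8 kcal/mol in at least four cases in five: the margin to keep. For this reaction the median correction gives 51.3 kcal/mol, the computed barrier 51.5 kcal/mol: a gap of 0.2 kcal/mol, inside the margin.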